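Question: for the reaction `N/[N:8]=[NH+:4]/[CH2-:7].C[CH3:5]>>C[CH2:5][CH2:7][NH:4][NH:8]N`, follow the changing bonds along the computed path, locate the transition state and give the barrier.

Answer. The reacting atoms form a ring of five at the transition state: C7, N4, N8, H5 and C5. Three of them, C7, N4 and N8, come from `N/[N:8]=[NH+:4]/[CH2-:7]`, where C7 is a methylene end drawn with a negative formal charge, N4 bears the positive formal charge, and N8 carries an amino group. The remaining two, C5 and H5, come from ethane, `C[CH3:5]`. The product is the open chain `C[CH2:5][CH2:7][NH:4][NH:8]N`.

Reading reactants against product gives the list of bond changes. C7-C5 forms and joins the two carbon ends. N8-H5 forms and places the hydrogen on nitrogen. C5-H5 breaks. The drawn double bond N8-N4 drops to a single bond. Two bonds form and one breaks, all in the same step.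

Three questions are open. Where on the path does the transition state lie? Which of the bond changes has come further there? How high is the barrier?

Two conventions are needed for the walk along the path. For the bonds, the bond orders are of Wiberg's kind, in the IAO basis and the charges are IAO charges. For the energies, what follows is electronic energy at B3LYP-D3(BJ)/def2-SVP in the gas phase wherever nothing else is named, with each barrier counted from the complex of the two partners.

Start on the reactant side and look at three things: the distance between the carbons C7 and C5, the distance from H5 to its new partner N8, and the length of the bond that still holds H5 on C5. In the calculation, 24% into the stretch of the path in which the bonds change, the electronic energy at B3LYP-D3(BJ)/def2-SVP in the gas phase stands at 28.4 kcal/mol above the complex of the two partners; C7-C5 is 2.51 Å long (bond order 0.09), N8-H5 is 1.60 Å long (0.15), C5-H5 is 1.11 Å long (0.80).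

Next, the top of the profile has to be located. On this path the transition state lies at 40% of the stretch of the path in which the bonds change. As for its character, judged by how far the bond changes have come, the transition state is central.

How do the three bond changes stand relative to one another at that point? The hydrogen transfer has two parts, and each can be set against the carbon-carbon bond. For the nitrogen side, N8-H5 is further along than C7-C5 at the transition state. For the carbon side, at the transition state, C5-H5 is further along than C7-C5. As for the shape of the profile, the path has a single stage.

Now the height. The path's own summit corresponds to a barrier in electronic energy above the complex of the two partners at B3LYP-D3(BJ)/def2-SVP in the gas phase that comes to 42.6 kcal/mol. A single-point energy on the same geometries yields a barrier in electronic energy above the complex of the two partners at ωB97M-V/def2-TZVP//B3LYP-D3(BJ)/def2-SVP in the gas phase that comes to 44.6 kcal/mol.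

Finally, go to the product end of the path and look at the same three distances again, with H5 now to be sought on N8 and the carbon chain to be checked at C7 and C5. The computed path shows that 97% into the stretch of the path in which the bonds change, the electronic energy at B3LYP-D3(BJ)/def2-SVP in the gas phase stands at 7.9 kcal/mol above the complex of the two partners; C7-C5 is 1.87 Å long (bond order 0.88), N8-H5 is 1.02 Å long (0.89), C5-H5 is 2.00 Å long (0.03).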